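`C[C:3](C)=[C:7](N)[N:4]=[C:1](N)N`

What do the drawn structures show? The reactant `C[C:3](C)=[C:7](N)N=[C:1](N)[NH2:2]` is one chain. C3 bears two methyl groups and is drawn with a double bond to C7. C7 bears an amino group and a single bond to the chain nitrogen, called N4 in the labelling of channel 2. That nitrogen is drawn with a double bond to C1, and C1 bears two amino groups, one of which holds N2.

Which bonds change in channel 1? Its equation is `C[C:3](C)=[C:7](N)N=[C:1](N)[NH2:2]>>C[C:3](C)([C@:7]1(N)N=[C:1]1N)[NH2:2]`. C7-C1 forms, so a ring of three atoms closes from C7, C1 and the chain nitrogen. C1-N2 breaks and C3-N2 forms, so one amino group sits on C3 in the product. C7-C3 drops to a single bond. The four reacting atoms form a ring of four at the saddle point.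

Which bonds change in channel 2? Its equation is `C[C:3](C)=[C:7](N)[N:4]=[C:1](N)N>>C[C:3]1(C)[C:1](N)(N)[N:4]=[C:7]1N`. C1-C3 forms, so a ring of four atoms closes from C3, C7, N4 and C1. C7-C3 drops to a single bond, C7-N4 rises to a double bond, and C1-N4 drops to a single bond. Both amino groups stay on C1.

What would one expect from the structures alone? The forecaster reasoned that channel 2 is the plainer closure, with one new bond between the chain's two terminal carbons and a shift of the double bonds. It thought that the amino groups would support a polarised closure, and that the two methyl groups should help to bring the termini near each other, though the second idea is probably mistaken: the methyl groups sit on the terminus C3 itself, where they are more likely to hinder the approach. The forecaster judged that the three-membered ring of channel 1 would cost more than the four-membered ring. It reasoned that moving an amino group from one carbon to another would be costly in itself, and that coupling this to the ring closure should add to the cost. The forecaster expected that channel 2 would have the lower barrier, by a wide gap.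

What does the saddle point of channel 1 look like? The calculation gives 1.50 Å for C7-C1 and 2.07 Å for C3-N2 and 1.56 Å for C1-N2 at the transition state of channel 1. A word on terms: by bond order is meant the Wiberg bond order in the IAO basis, by charge the IAO charge, at B3LYP-D3(BJ)/def2-SVP on the data set's geometries. On the new ring bond and the new bond to nitrogen: at the transition state of channel 1, C7-C1 is further along than C3-N2. On the ring bond and the breaking bond: C7-C1 is further along than C1-N2 at the transition state of channel 1. The charges found there are C3 with a charge of 0.22 e at the transition state of channel 1 and N2 with a charge of -0.48 e.

What does the saddle point of channel 2 look like? The calculation gives C1-C3 measuring 2.22 Å at the transition state of channel 2. Its two closing carbons appear as C3 with a charge of -0.16 e and C1 with a charge of 0.37 e. On the position of both saddle points: the transition state is central in both channels.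

How are the energies counted? The convention is this: unless something else is named, an energy here is an electronic energy at B3LYP-D3/TZVP in the gas phase, and a barrier is counted from the reactant as the data set optimised it on its own. The energies are the RGD1 data set's own, at B3LYP-D3/TZVP; the set assigned each saddle point to its reaction with a trained classifier and reports no path followed from any of them at a DFT level; bond orders and charges are ours, at B3LYP-D3(BJ)/def2-SVP on the data set's geometries.

How high are the two barriers? On the ranking of the two: the blind forecast that channel 2 would have the lower barrier holds: the barrier in electronic energy at B3LYP-D3/TZVP in the gas phase (above the reactant as the data set optimised it on its own) on channel 1, 96.8 kcal/mol, is higher than that on channel 2, 40.2 kcal/mol. According to the calculation, the barrier in electronic energy at B3LYP-D3/TZVP in the gas phase (above the reactant as the data set optimised it on its own) of channel 2 lies 56.6 kcal/mol below that of channel 1. On the size of that gap: the blind forecast of 25.0 kcal/mol for the gap by which channel 2 would lie below the other, both barriers taken in electronic energy at B3LYP-D3/TZVP in the gas phase (above the reactant as the data set optimised it on its own), came out 31.6 kcal/mol too small.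

What about the product sides? The calculation finds that the reaction energy in electronic energy at B3LYP-D3/TZVP in the gas phase (between the molecules of the two sides, each as the data set optimised it on its own) on channel 1, 32.3 kcal/mol, is higher than that on channel 2, 15.3 kcal/mol.

Which channel comes out of the calculation? In barrier terms, channel 2 is favoured over channel 1, of the channels that the data set holds from this reactant.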